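The bonds that have to be made and broken are those between the labelled atoms of `[CH:2]#[N+:7][O-:8].C[C:9](c1ncco1)=[O:6]>>C[C@:9]1(c2ncco2)[O:8][N:7]=[CH:2][O:6]1`. As drawn, from left to right, this step is a 1,3-dipolar cycloaddition of a nitrile oxide to a carbonyl group. The nitrile oxide `[CH:2]#[N+:7][O-:8]` has C2, carrying one hydrogen, triple-bonded to N7, which bears the formal positive charge; N7 is singly bonded to O8, which bears the formal negative charge. The ketone `C[C:9](=[O:6])c1ncco1` has its carbonyl carbon C9 double-bonded to O6, and C9 also carries a methyl group and an oxazole ring, joined through the ring carbon that stands between the ring nitrogen and the ring oxygen. Two bonds form: C2-O6 joins the carbon end of the nitrile oxide to the carbonyl oxygen, and O8-C9 joins its oxygen end to the carbonyl carbon. O6-C9 drops to a single bond, and C2-N7 goes from a triple to a double bond. The product `C[C@@:9]1(c2ncco2)[O:6][CH:2]=[N:7][O:8]1` holds a new five-membered ring of C9, O8, N7, C2 and O6, and it carries no formal charges; C9 is now a stereocentre bearing two ring oxygens, the methyl group and the oxazole ring. Both barriers are electronic energies in the gas phase, counted from the separated molecules, on geometries from B3LYP-D3(BJ)/def2-SVP. This step's barrier reads 12.6 kcal/mol at B3LYP-D3(BJ)/def2-SVP and 15.8 kcal/mol at ωB97M-V/def2-TZVP, a move by +3.2 kcal/mol. For that change the class's median is +2.2 kcal/mol over 69 steps computed alike; eight of ten lie between +1.5 kcal/mol and +3.0 kcal/mol; this step lies over the upper end of that span. What carries over to a next step computed alike is the barrier at B3LYP-D3(BJ)/def2-SVP plus the class's median, with an allowance of 0.8 kcal/mol, as an estimate of the barrier at ωB97M-V/def2-TZVP: in the class itself that held for eight of ten or more of the steps. This step's own barriers, 12.6 kcal/mol at B3LYP-D3(BJ)/def2-SVP and 15.8 kcal/mol at ωB97M-V/def2-TZVP, differ by 3.2 kcal/mol; the class's median added gives a sum of 14.8 kcal/mol, 1.0 kcal/mol away: outside the allowance. This step is itself among the 69 steps counted.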